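`O=C(C(F)(F)F)[C@:1]1(C(F)(F)F)[CH2:5][C:6](=O)[O:9]1>>O=[C:6]=[CH2:5].O=C(C(F)(F)F)[C:1](C(F)(F)F)=[O:9]`

`O=[C:6]1[CH2:5][C@@:1](c2ccc(F)cc2)(C(F)(F)F)[O:9]1>>O=[C:6]=[CH2:5].Fc1ccc([C:1](C(F)(F)F)=[O:9])cc1`

One class holds both reactions shown: taken from left to right as drawn, either one is a [2+2] cycloreversion of a beta-lactone to a ketene and a carbonyl compound.

Both reactions start from the same kind of four-membered ring, made of C1, C5, C6 and O9, with a trifluoromethyl group on C1 and a carbonyl oxygen on C6. On the left-hand side of each stands that one ring compound. On the right-hand side stand two molecules: ketene, with C5 as its methylene carbon and C6 as its carbonyl carbon, and a ketone, with C1 as its carbonyl carbon and O9 as its oxygen. Reading the two sides against each other, the ring is gone in both members: C1-C5 breaks and O9-C6 breaks. The right-hand side has two double bonds that the left-hand side lacks: C5-C6 rises to a double bond in the ketene, and C1-O9 rises to a double bond in the ketone. Each of these stands where a single bond stood.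

The one group that changes from member to member sits on C1, an atom whose bonds change. In the trifluoroacetyl member, the carbonyl carbon of the trifluoroacetyl group is bonded straight to C1. On the right-hand side that bond is still there, and the ketone has two neighbouring carbonyl groups, each carrying a trifluoromethyl group. In the 4-fluorophenyl member, one ring carbon of the aromatic ring is bonded to C1, and the fluorine stands on the ring carbon opposite it. On the right-hand side that ring is still bonded to C1, so the ketone has the fluorinated ring on one side of its carbonyl and the trifluoromethyl group on the other.

The reaction energies compared come from the single level B3LYP-D3(BJ)/def2-SVP, for the gas phase; the structures of reactants and products were optimised once, at B3LYP-D3(BJ)/def2-SVP, and their harmonic frequencies come from that level too; a reaction energy is, for both members, the difference between the separate, relaxed molecules of the two sides, left-hand side subtracted from right-hand side; a difference of 1.0 kcal/mol or less is too close to call; above that, the lower reaction energy is the more negative or less positive one; in the free energies the temperature is 298.15 K and each molecule is an ideal gas at 1 atm; where one molecule becomes two, vibration is traded for the free motion of a further molecule, and the entropy so gained puts the reaction energy in free energy below the electronic one.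

The trifluoroacetyl member has a reaction energy of 37.5 kcal/mol in electronic energy, the 4-fluorophenyl member one of 30.0 kcal/mol; the two differ by 7.5 kcal/mol, with the 4-fluorophenyl member the lower.

In free energy the trifluoroacetyl member shows a reaction energy of 19.8 kcal/mol, the 4-fluorophenyl member one of 13.0 kcal/mol, so that the 4-fluorophenyl member lies 6.8 kcal/mol lower.

The difference, the 4-fluorophenyl member's reaction energy less the trifluoroacetyl member's, is what a formal exchange would cost or give: the 4-fluorophenyl member's reaction forwards together with the trifluoroacetyl member's backwards.

The step from electronic energy to free energy changes the reaction energy of the trifluoroacetyl member by -17.7 kcal/mol and that of the 4-fluorophenyl member by -17.0 kcal/mol; the difference was -7.5 kcal/mol and becomes -6.8 kcal/mol: a change of 0.7 kcal/mol.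

From 138 reactions of this class 170 pairs were formed and counted: signs aside, the median is 17.6 kcal/mol for a reaction energy's shift and 0.6 kcal/mol for a difference's change, and 1.1 kcal/mol bounds the change in eight pairs out of ten; 136 pairs can be ranked in electronic energy, and in free energy the ranking is unchanged in 124, reversed in none and lost, as too close, in 12; this pair was itself counted.

If the pair is a new one of this class, the difference in electronic energy serves as the estimate in free energy, to within 1.1 kcal/mol eight times out of ten; the lower member stays the lower in 124 of 136 pairs that can be ranked; the 0.6 kcal/mol of a difference compares with 17.6 kcal/mol for a reaction energy on its own: at least double; the counts compare one setting with the other and give no verdict on the harmonic treatment.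

For this pair the rule is off by 0.7 kcal/mol, a miss within the 1.1 kcal/mol that covers eight pairs in ten; and the 4-fluorophenyl member keeps the lower reaction energy from electronic energy to free energy.

How often such an estimate holds was counted on some computed cases of the class; for further cases it may hold less often.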